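Pair to keep straight: `COC(=O)[C:7]1=[CH:2][CH:6]=[CH:1][CH2:9][S:4]1` against `O=[N+]([O-])c1cccc([C:7]2=[CH:2][CH:6]=[CH:1][CH2:9][S:4]2)c1`. Each ring has six atoms, one of them sulfur. In both drawings C7 is the ring carbon bonded to S4, and C9 is the methylene carbon on the other side of S4. C7 carries the methoxycarbonyl group in one member and the 3-nitrophenyl group in the other.

With labels, the methoxycarbonyl member runs like this: `COC(=O)[C:7]1=[CH:2][CH:6]=[CH:1][CH2:9][S:4]1>>COC(=O)[C:7](/[CH:2]=[CH:6]\[CH:1]=[CH2:9])=[S:4]`. S4-C9 breaks and the ring opens. S4-C7 rises to a double bond, and C9-C1 and C6-C2 each rise to a double bond too. C1-C6 drops to a single bond, and so does C2-C7. The varied group sits on C7, next to S4, one end of the breaking bond.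

The forecaster reasoned that charge would separate along the ring at the transition state. Sulfur should become electron-rich as its bond to C9 loosens, and C9 should become electron-poor. A group on C7 that accepts electron density through conjugation should ease that polarized transition state. The forecaster judged the methoxycarbonyl group a strong acceptor, attached directly. It thought the 3-nitrophenyl group would withdraw mainly inductively, with the nitro group meta and unable to conjugate through to C7. The forecaster expected the methoxycarbonyl member to have the lower barrier, and it guessed a gap for the two.

Energies are given in electronic energy at ωB97M-V/def2-TZVP//B3LYP-D3(BJ)/def2-SVP in the gas phase and a barrier is counted from the reactant at its lowest located minimum, unless something else is named. The blind forecast that the methoxycarbonyl member would have the lower barrier does not hold: the barrier in electronic energy above the reactant at its lowest located minimum at ωB97M-V/def2-TZVP//B3LYP-D3(BJ)/def2-SVP in the gas phase for the methoxycarbonyl member, 35.8 kcal/mol, is higher than that for the 3-nitrophenyl member, 33.7 kcal/mol. For the size of the gap, the blind forecast of 2.0 kcal/mol for the gap by which the methoxycarbonyl member would lie below the other, both barriers taken in electronic energy above the reactant at its lowest located minimum at ωB97M-V/def2-TZVP//B3LYP-D3(BJ)/def2-SVP in the gas phase, came out 4.1 kcal/mol too large. Going from one member to the other, the barrier in electronic energy above the reactant at its lowest located minimum at ωB97M-V/def2-TZVP//B3LYP-D3(BJ)/def2-SVP in the gas phase of the 3-nitrophenyl member lies 2.1 kcal/mol below that of the methoxycarbonyl member.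

Now the two saddle points. Bond orders are Wiberg bond orders in the IAO basis, at B3LYP-D3(BJ)/def2-SVP. The bond to ask about is S4-C9, the one that breaks, right beside the varied group. Side by side, the share of its change in bond order that S4-C9 has made at the transition state of the methoxycarbonyl member, 77%, and that at the transition state of the 3-nitrophenyl member, 75%, are about the same. On position along the path, the transition state is late in both members.

Next, where the step ends, with the open chain and its new sulfur double bond: the reaction energy in electronic energy between the reactant and the product, each at its lowest located minimum at ωB97M-V/def2-TZVP//B3LYP-D3(BJ)/def2-SVP in the gas phase for the methoxycarbonyl member, 25.3 kcal/mol, is higher than that for the 3-nitrophenyl member, 21.1 kcal/mol. One more pair of barriers to note for later: the barrier in electronic energy above the reactant at its lowest located minimum at B3LYP-D3(BJ)/def2-SVP in the gas phase for the methoxycarbonyl member, 28.5 kcal/mol, is higher than that for the 3-nitrophenyl member, 26.6 kcal/mol.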